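Which bonds have to be made and broken in `COC[C:6]1=[CH:7][CH2:2][C:1]1=O>>COC[C:6]([CH:7]=[CH2:2])=[C:1]=O`? As drawn, from left to right, this step is an electrocyclic ring opening of a cyclobutenone to a vinylketene. C1-C2 breaks, and it is the one bond that is lost. No pair of atoms that stands apart in the reactant ends up joined, so you have no bond to make from scratch. What you do have is a shift of double bonds: C1-C6 rises to a double bond, C7-C2 rises to a double bond, and C6-C7 drops to a single bond.

What are you looking at on the left? A four-membered ring of carbon atoms, running C1, C2, C7, C6 and back to C1. C1 is the carbonyl carbon: it carries the oxygen outside the ring and is joined to C2 and C6 by single bonds. C2 is a methylene carbon, bonded to C1 and C7. C7 bears one hydrogen and is joined to C6 by the ring double bond. And C6? Besides C7 and C1, it holds the molecule's one substituent, a methoxymethyl group: a methylene carbon linked through oxygen to a methyl group. No bond joins C2 to C6.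

What is new on the right? The ring is gone and you have an open chain. C1 now bears its oxygen and a double bond to C6, which makes it a ketene carbon with two double bonds. C6 holds that double bond, the methoxymethyl group and C7, while C7 and C2 make up a vinyl group with C2 as its methylene end.

Geometries from B3LYP-D3(BJ)/def2-SVP; on them electronic energies in the gas phase, barriers from the reactant at its lowest located minimum. This step's barrier is 25.9 kcal/mol at B3LYP-D3(BJ)/def2-SVP and 29.0 kcal/mol at ωB97M-V/def2-TZVP: it moves by +3.1 kcal/mol. The class's own record, 578 steps computed alike: a median move of +3.4 kcal/mol, eight of ten from +2.4 kcal/mol to +4.4 kcal/mol: this step lies inside that span. In eight of ten or more of these steps the class's median, added to the barrier at B3LYP-D3(BJ)/def2-SVP, gave the barrier at ωB97M-V/def2-TZVP to within 1.0 kcal/mol: on a next step of the class computed alike allow for that much. Held against this step: the sum, 29.3 kcal/mol, lies 0.3 kcal/mol from the barrier at ωB97M-V/def2-TZVP, 29.0 kcal/mol: inside the allowance.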